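In `C[C:5](Cl)=[C:3]=O.C1[CH:8]=[CH:2]1>>C[C@@:5]1(Cl)[C:3](=O)[C@@H:8]2C[C@H:2]12`, C5 bears a methyl group and a chlorine atom, and its neighbour C3 bears the oxygen of the ketene. C8 and C2 each bear one hydrogen, and both are joined to the methylene carbon of the alkene.

The step drawn here, read from left to right, is a [2+2] cycloaddition of a ketene with an alkene to a cyclobutanone.

What is each molecule? The molecule on the left, `C[C:5](Cl)=[C:3]=O`, is the ketene: C5 is double-bonded to C3, and C3 is double-bonded to oxygen. C3 carries nothing else. The molecule on the right, `[CH:2]1=[CH:8]C1`, is cyclopropene, a three-membered ring of the two alkene carbons C8 and C2 and one methylene carbon. Its double bond carries no substituent.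

Which bonds change, and between which atoms? Two bonds form, C5-C2 and C3-C8. The carbon bearing methyl and chlorine thus joins C2, and the carbon bearing oxygen joins C8. C5-C3 drops to a single bond, and C8-C2 drops to a single bond. The double bond from C3 to oxygen remains as drawn, and so does the methylene carbon with its two ring bonds.

What is new in the product? A four-membered ring of C5, C3, C8 and C2 now shares C8-C2 with the three-membered ring. C5 bears methyl and chlorine within that ring, C3 is a ketone carbon, and C8 and C2 each keep their hydrogen. C5, C8 and C2 are drawn as stereocentres.

Gas phase, electronic energies, barriers from the separated molecules; the geometries come from B3LYP-D3(BJ)/def2-SVP. Between M06-2X/def2-TZVP and ωB97M-V/def2-TZVP this step's barrier moves by +0.4 kcal/mol: from 13.7 kcal/mol to 14.1 kcal/mol. Among the 87 steps of its class computed alike the median move is +0.1 kcal/mol; between -0.5 kcal/mol and +0.5 kcal/mol lie eight of ten: this step lies inside that span. The class's median move, +0.1 kcal/mol, is small: what counts on a next step of this class computed alike is the allowance: the barrier at M06-2X/def2-TZVP with the median added came within 0.6 kcal/mol of the barrier at ωB97M-V/def2-TZVP in eight of ten or more of these steps. For this step the sum is 13.8 kcal/mol and the barrier at ωB97M-V/def2-TZVP 14.1 kcal/mol: 0.3 kcal/mol apart, within the allowance; taken as it is, the barrier at M06-2X/def2-TZVP misses that at ωB97M-V/def2-TZVP by 0.4 kcal/mol; this step is one of the 87 steps counted.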